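`O=C(C(F)(F)F)[C:7]1=[CH:3][CH2:2][CH2:6]1>>O=C(C(F)(F)F)[C:7]([CH:3]=[CH2:2])=[CH2:6]`

`Fc1ccc([C:7]2=[CH:3][CH2:2][CH2:6]2)cc1>>Fc1ccc([C:7]([CH:3]=[CH2:2])=[CH2:6])cc1`

The two reactions drawn here belong to one class: read from left to right, each is an electrocyclic ring opening of a cyclobutene.

The trifluoroacetyl member and the 4-fluorophenyl member share the same reacting skeleton. Each reactant is a ring of four carbon atoms running C7, C3, C2, C6 and back to C7. C7 and C3 carry the ring's double bond, C3 bears one hydrogen, and C2 and C6 are methylene carbons. In both members C2-C6 breaks, and no bond forms between atoms that were apart. C2-C3 rises to a double bond, C7-C6 rises to a double bond, and C3-C7 drops to a single bond.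

The one group that is changed sits on C7. In the trifluoroacetyl member, C7 carries a carbonyl carbon that bears a trifluoromethyl group. In the 4-fluorophenyl member, C7 carries a benzene ring with fluorine para to the point of attachment. C7 is no end of the bond that breaks; it is bonded directly to C6, one of those ends. Each product is an open-chain diene in which C7 keeps its group and stands between the methylene C6 and C3, with C3 bonded to the terminal methylene C2.

Each structure is the one optimised in the gas phase, with the solvent model added by a single-point calculation; for either member a barrier is the height above the reactant at its lowest located minimum; electronic energy and the level B3LYP-D3(BJ)/def2-SVP apply to every barrier here; at 1.0 kcal/mol or less a gap counts as too close to call.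

The trifluoroacetyl member's barrier stands at 34.1 kcal/mol and the 4-fluorophenyl member's at 35.5 kcal/mol in the gas phase, a gap of 1.4 kcal/mol with the trifluoroacetyl member as the lower.

The trifluoroacetyl member comes to a barrier of 33.9 kcal/mol in a conductor-like polarizable continuum model of toluene, the 4-fluorophenyl member to one of 35.4 kcal/mol: the two lie 1.5 kcal/mol apart, and the trifluoroacetyl member has the lower barrier.

The barriers move by -0.2 kcal/mol for the trifluoroacetyl member and by -0.1 kcal/mol for the 4-fluorophenyl member between the gas phase and the conductor-like model of toluene: the gap (the 4-fluorophenyl member's barrier less the trifluoroacetyl member's) goes from +1.4 kcal/mol to +1.5 kcal/mol and so moves by 0.1 kcal/mol.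

Across 177 counted pairs of 120 reactions in this class, barriers move by 0.1 kcal/mol in the median, gaps by 0.1 kcal/mol, each taken without its sign; in eight of ten pairs the gap moves by 0.2 kcal/mol at most; of the 110 pairs whose gap is called in the gas phase, the order in the conductor-like model of toluene is the same in 108, the reverse in none and too close to call in 2; this pair is one of those counted.

Should a further pair of this class come up, the gap in the conductor-like model of toluene is usually found within 0.2 kcal/mol of the gap in the gas phase; a barrier by itself moves by 0.1 kcal/mol in the median, no further than a gap (0.1 kcal/mol); these numbers leave aside how near the continuum model comes to the truth.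

The gap of this pair moves by 0.1 kcal/mol, which lies within the 0.2 kcal/mol that covers eight cases of ten; the trifluoroacetyl member has the lower barrier in the gas phase and in the conductor-like model of toluene alike: the order holds.

How often such an estimate holds was counted on some computed cases of the class; for further cases it may hold less often.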